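The one bond to be made in `CO[C:4](=[CH2:5])[N-:9][N+:3]#[C:8]c1cc(F)cc(F)c1>>CO[C:4]1=[N:9][N:3]=[C:8](c2cc(F)cc(F)c2)[CH2:5]1` is C8-C5, and every other change in the drawing is a change of bond order. The new bond joins the methylene end C5 of the vinyl unit to C8, the carbon that carries the difluorophenyl group. In the reactant, C4 holds the methoxy group, is double-bonded to C5 and singly bonded to N9, which bears the negative charge; N3 bears the positive charge and is triple-bonded to C8. In the product, C4-C5 drops to a single bond and N9-C4 rises to a double bond, while C8-N3, triple in the reactant, is a double bond. The atoms C4, N9, N3, C8 and C5 then make up a five-membered ring, and the drawn product carries no formal charges. As drawn, from left to right, this step is a 1,5-electrocyclisation of an N-vinyl nitrile imine.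

The drawings say which bonds change, and they carry no energy. Two questions stay open. How high is the saddle point between these two minima? And how far does that number differ when the same structures are taken to another level? The saddle point and the minima on both sides were optimised at B3LYP-D3(BJ)/def2-SVP in gas phase, and each further level named below is a single point on those structures. Unless the sentence names something else, read every energy as electronic energy at B3LYP-D3(BJ)/def2-SVP in the gas phase and every barrier as measured from the reactant at its lowest located minimum.

What does each change of level do to the barrier, ahead of any absolute value? Take the shifts one level at a time, with B3LYP/6-31G(d) at the head. With B3LYP-D3(BJ)/def2-SVP as the reference, B3LYP/6-31G(d)//B3LYP-D3(BJ)/def2-SVP moves the barrier, counted from the reactant at its lowest located minimum, by no more than 0.7 kcal/mol, in electronic energy in the gas phase: the two values count as about the same. The next single point keeps the functional of the optimisation and changes its basis set. With B3LYP-D3(BJ)/def2-SVP as the reference, B3LYP-D3(BJ)/def2-TZVP//B3LYP-D3(BJ)/def2-SVP moves the barrier, counted from the reactant at its lowest located minimum, by no more than 0.8 kcal/mol, in electronic energy in the gas phase: the two values count as about the same. The last single point changes functional and basis set at once. With B3LYP-D3(BJ)/def2-SVP as the reference, ωB97X-D/6-311+G(d,p)//B3LYP-D3(BJ)/def2-SVP gives a barrier, counted from the reactant at its lowest located minimum, that is 1.9 kcal/mol lower, in electronic energy in the gas phase.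

The barriers themselves come next, beginning at the level of the optimisation. There the step carries a barrier that comes to 15.8 kcal/mol above the reactant at its lowest located minimum, in electronic energy at B3LYP-D3(BJ)/def2-SVP in the gas phase. The same saddle point, in the same order of levels, carries a barrier that comes to 15.1 kcal/mol above the reactant at its lowest located minimum, in electronic energy at B3LYP/6-31G(d)//B3LYP-D3(BJ)/def2-SVP in the gas phase. Next comes a barrier that comes to 15.0 kcal/mol above the reactant at its lowest located minimum, in electronic energy at B3LYP-D3(BJ)/def2-TZVP//B3LYP-D3(BJ)/def2-SVP in the gas phase. The last of the series is a barrier that comes to 13.9 kcal/mol above the reactant at its lowest located minimum, in electronic energy at ωB97X-D/6-311+G(d,p)//B3LYP-D3(BJ)/def2-SVP in the gas phase.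

The two ends of the path remain: what separates the open reactant from the five-membered ring at each of these levels? The level of the optimisation gives a -44.6 kcal/mol reaction energy between the reactant and the product, each at its lowest located minimum, in electronic energy at B3LYP-D3(BJ)/def2-SVP in the gas phase. The same two minima then give a -47.3 kcal/mol reaction energy between the reactant and the product, each at its lowest located minimum, in electronic energy at B3LYP/6-31G(d)//B3LYP-D3(BJ)/def2-SVP in the gas phase. Next comes a -44.7 kcal/mol reaction energy between the reactant and the product, each at its lowest located minimum, in electronic energy at B3LYP-D3(BJ)/def2-TZVP//B3LYP-D3(BJ)/def2-SVP in the gas phase. The series closes with a -54.8 kcal/mol reaction energy between the reactant and the product, each at its lowest located minimum, in electronic energy at ωB97X-D/6-311+G(d,p)//B3LYP-D3(BJ)/def2-SVP in the gas phase.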